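`CC(N)(N)[N@+:1]1(N)[N-:5][N:7]1C`

The question: for the ring compound drawn below, which bonds change, where does the transition state lie, and how high is the barrier?

N1 carries an amino group and a carbon substituent, and that carbon bears a methyl group and two amino groups. N1 also carries the formal positive charge. N5 has no substituent and carries the formal negative charge. N7 bears a methyl group. The ring of the reactant is three-membered, and all its atoms are nitrogen. N1, N5 and N7 are those atoms.

The step as drawn is `CC(N)(N)[N@+:1]1(N)[N-:5][N:7]1C>>CC(N)(N)[N:1](N)/[N:5]=[N:7]/C`.

Reading the two sides against each other, N1-N7 breaks, so the ring opens. N5-N7 rises to a double bond. N1 remains bonded to N5, and N1 keeps its amino group and its carbon substituent. N7 keeps its methyl group. The drawing shows no new connection between atoms, and no hydrogen changes its place. Both formal charges are absent on the product side, where the nitrogens form an open chain running from N1 through N5 to N7.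

With both ends of the step drawn, the open points can be put as questions. How long is N1-N7 at points along the way? Where on the path does the transition state lie? How high is it? Does the path run straight through, or does it stop at an intermediate?

Energies are given in electronic energy at B3LYP-D3(BJ)/def2-SVP in the gas phase, unless something else is named, and a barrier is counted from the minimum at the reactant end of the path. Here by bond order is meant the Wiberg bond order in the IAO basis.

The ring bond to watch on the way is N1-N7, which links N7 to the positively charged N1. In the calculation, 4% into the stretch of the path in which the bonds change, the electronic energy at B3LYP-D3(BJ)/def2-SVP in the gas phase stands at 5.2 kcal/mol above the minimum at the reactant end of the path; N1-N7 is 1.53 Å long (bond order 0.85).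

The next place to look is the middle of that stretch, at the same ring bond between N1 and N7. 50% into that stretch the energy stands at 13.2 kcal/mol; N1-N7 is 1.77 Å long (bond order 0.60).

At 50% of that stretch the path is not yet at its end: the energy there lies 81.4 kcal/mol above the minimum at the product end of the path. The step as a whole has a reaction energy of -68.2 kcal/mol in electronic energy between the minima at the two ends of the path at B3LYP-D3(BJ)/def2-SVP in the gas phase.

Where does the saddle point stand, and how is it to be classed? The transition state comes at 52% of the stretch of the path in which the bonds change, and judged by how far the bond changes have come, the transition state is central.

How high is that saddle point? The step has a barrier in electronic energy above the minimum at the reactant end of the path at B3LYP-D3(BJ)/def2-SVP in the gas phase that comes to 13.2 kcal/mol, and beside it stands a barrier in electronic energy above the minimum at the reactant end of the path at ωB97M-V/def2-TZVP//B3LYP-D3(BJ)/def2-SVP in the gas phase that comes to 17.9 kcal/mol.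

Where along the path does the ring bond reach its midway mark? For N1-N7, N1-N7 is half changed at 56% of the stretch of the path in which the bonds change.

Is there an intermediate between the two ends? The path runs in one stage.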